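What the forecaster had in front of it were the drawn structures, the bonds that change, the level and the medium. It had no energy, no length, no charge and no other number from the calculation. The step it looked at is `[H]/N=[C:7](\C/[N:6]=[C:3](/C)N)[NH:8]C>>[H]/N=[C:7]1\C[N:6]1[C@:3](C)(N)[NH:8]C`.

The drawing tells a good deal. In the reactant, N8 carries a methyl group and sits on C7, and C7 also carries an imine nitrogen with its hydrogen. A methylene carbon joins C7 to N6, and N6 is double-bonded to C3, which bears a methyl group and an amino group. In the product, C7, the methylene carbon and N6 make a three-membered ring, and C3 carries N6, N8, the methyl group and the amino group. So N8-C3 and C7-N6 form, N8-C7 breaks, and C3-N6 drops to a single bond.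

What should such a change cost? The forecaster reasoned that the reactant would give up the conjugation of its two units. It reasoned that the product would also pay for its three-membered ring. The forecaster expected a strongly uphill step.

Where on the path should the saddle point lie? The forecaster argued that a step this uphill should have a transition state resembling the product. It concluded that the transition state would be late.

How high should the barrier be? The forecaster pictured N8 bridging C7 and C3 in a compressed cyclic arrangement with poor orbital alignment. It expected a barrier above what a simple addition to an imine would need.

What should the bonds to N8 look like at the top? The forecaster expected N8-C3 to be partly formed at the transition state, and it expected the breaking N8-C7 to be stretched a little beyond N8-C3.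

What separates the two ends of the path in energy? What follows is electronic energy at M06-2X/def2-TZVP on geometries from B3LYP-D3(BJ)/def2-SVP in the gas phase wherever nothing else is named, with each barrier counted from the minimum at the reactant end of the path. Between them the calculation sets a 34.0 kcal/mol reaction energy in electronic energy between the minima at the two ends of the path at M06-2X/def2-TZVP//B3LYP-D3(BJ)/def2-SVP in the gas phase.

And how high is the climb? Computed, the crossing requires a barrier in electronic energy above the minimum at the reactant end of the path at M06-2X/def2-TZVP//B3LYP-D3(BJ)/def2-SVP in the gas phase that comes to 72.8 kcal/mol. The blind forecast of 48.0 kcal/mol for the barrier in electronic energy above the minimum at the reactant end of the path at M06-2X/def2-TZVP//B3LYP-D3(BJ)/def2-SVP in the gas phase was 24.8 kcal/mol too low.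

Now the new bond from N8 to C3. The optimised structures have N8-C3 at 1.44 Å at the product end of the path and N8-C3 at 1.53 Å at the transition state. The forecast of 1.95 Å for N8-C3 was 0.42 Å too long.

N8-C7 is the bond that breaks. The path carries it from N8-C7 at 1.37 Å at the reactant end of the path to N8-C7 at 1.75 Å at the transition state. The forecast of 2.05 Å for N8-C7 was 0.30 Å too long.

That leaves the bond that closes the ring. The calculation has C7-N6 at 1.35 Å at the product end of the path and C7-N6 at 1.68 Å at the transition state. C7-N6 at the transition state, 1.68 Å, is shorter than N8-C7, 1.75 Å.

Which atoms move in the crossing itself? The motion appears as a single imaginary frequency of 533i cm-1. N8-C7 makes up 53% of the stretching of the three forming and breaking bonds in the imaginary mode, and C7-N6 makes up 43% of the stretching of the three forming and breaking bonds in the imaginary mode. In the same mode, N8-C3 makes up 3% of the stretching of the three forming and breaking bonds in the imaginary mode.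

How far has each bond come in its change? By bond order is meant the Wiberg bond order in the IAO basis, by charge the IAO charge, at B3LYP-D3(BJ)/def2-SVP. The calculation has N8-C3 with a bond order of 0.85 at the transition state and C7-N6 with a bond order of 0.64. Beside them stands N8-C7 with a bond order of 0.55, and the fourth bond in play has C3-N6 with a bond order of 1.02. At the atom that moves, the computed charges are N8 with a charge of -0.32 e at the reactant end of the path and N8 with a charge of -0.21 e at the transition state. Its new partner has C3 with a charge of 0.27 e at the reactant end of the path and C3 with a charge of 0.33 e at the transition state.

What remains is the course of the changes along the path. The path has a single stage, and along the path C7-N6 and N8-C7 change together. For the two bonds at N8, along the path N8-C7 lags behind N8-C3. The three changes come with a synchronicity of 0.86 at the transition state. N8-C3 has covered 83% of the way to its product bond order at the transition state. C7-N6 has covered 56% of the way to its product bond order, and N8-C7 has covered 54% of the way to its product bond order. On average the three forming and breaking bonds stand at 64% of their change in bond order. The blind forecast that the transition state would be late holds: the saddle point is late.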